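The ring of reacting atoms at the saddle point of `[H]/N=[C:4](N)\[C:9](N)=[CH:2]/[C:6](C)=O>>[H]/N=[C:4](/N)[C:6](C)=O.N[C:9]#[CH:2]` has four atoms: C4, C9, C2 and C6. I read the bonds off the drawing. C4-C9 breaks. C6-C2 breaks. C4-C6 forms. C9-C2 rises to a triple bond. One molecule goes in and two come out. `[H]/N=[C:4](/N)[C:6](C)=O` holds C4 and C6, and `[CH:2]#[C:9]N` holds C9 and C2. C4 keeps its two nitrogens. C6 keeps its oxygen and its methyl group. C9 keeps its amino group, and C2 keeps its hydrogen.

Now the level. The saddle point and the minima on both sides were optimised at B3LYP-D3(BJ)/def2-SVP. I work with that one set of geometries. Every other level is a single point on those geometries. Two questions are open. How high is the barrier at each level? How far do the barrier and the reaction energy differ from level to level?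

I fix the convention now: barriers are counted from the minimum at the reactant end of the path; unless something else is named they are given in electronic energy, in the gas phase, at B3LYP-D3(BJ)/def2-SVP. The calculation gives a 97.0 kcal/mol barrier in electronic energy above the minimum at the reactant end of the path at B3LYP-D3(BJ)/def2-SVP in the gas phase. For the whole step I find a 47.8 kcal/mol reaction energy in electronic energy between the minima at the two ends of the path at B3LYP-D3(BJ)/def2-SVP in the gas phase. That is my reference pair.

I take one level after another, and I begin with the basis set I already have. The step now costs a 98.7 kcal/mol barrier in electronic energy above the minimum at the reactant end of the path at B3LYP/def2-SVP//B3LYP-D3(BJ)/def2-SVP in the gas phase. Its reaction energy comes out as a 47.5 kcal/mol reaction energy in electronic energy between the minima at the two ends of the path at B3LYP/def2-SVP//B3LYP-D3(BJ)/def2-SVP in the gas phase. In electronic energy in the gas phase, the change from B3LYP-D3(BJ)/def2-SVP to B3LYP/def2-SVP//B3LYP-D3(BJ)/def2-SVP raises the barrier, counted from the minimum at the reactant end of the path, by 1.7 kcal/mol.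

Next I change functional and basis set at once. On those same geometries I get a 93.9 kcal/mol barrier in electronic energy above the minimum at the reactant end of the path at M06-2X/def2-TZVP//B3LYP-D3(BJ)/def2-SVP in the gas phase. Across the whole step it yields a 40.7 kcal/mol reaction energy in electronic energy between the minima at the two ends of the path at M06-2X/def2-TZVP//B3LYP-D3(BJ)/def2-SVP in the gas phase. In electronic energy in the gas phase, the change from B3LYP-D3(BJ)/def2-SVP to M06-2X/def2-TZVP//B3LYP-D3(BJ)/def2-SVP lowers the barrier, counted from the minimum at the reactant end of the path, by 3.1 kcal/mol.

One level remains, on the same basis set as the one before. The computed figure for the saddle point is a 94.3 kcal/mol barrier in electronic energy above the minimum at the reactant end of the path at ωB97M-V/def2-TZVP//B3LYP-D3(BJ)/def2-SVP in the gas phase. For the two ends of the path I have a 42.8 kcal/mol reaction energy in electronic energy between the minima at the two ends of the path at ωB97M-V/def2-TZVP//B3LYP-D3(BJ)/def2-SVP in the gas phase. In electronic energy in the gas phase, the change from B3LYP-D3(BJ)/def2-SVP to ωB97M-V/def2-TZVP//B3LYP-D3(BJ)/def2-SVP lowers the barrier, counted from the minimum at the reactant end of the path, by 2.7 kcal/mol.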